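In the step `Brc1ccc(-c2ccc([C:1]3=[CH:5][C:7](=[O:9])[C:3](=[O:4])[O:10]3)cc2)cc1>>Brc1ccc(-c2ccc([C:1]([CH:5]=[C:7]=[O:9])=[O:10])cc2)cc1.[C-:3]#[O+:4]`, which bonds change, and how high is the barrier from one setting to the next?

The bonds to be broken are O10-C3 and C3-C7, and no new bond between two atoms has to be made. They belong to the five-membered ring of the reactant `[O:9]=[C:7]1[CH:5]=[C:1](c2ccc(-c3ccc(Br)cc3)cc2)[O:10][C:3]1=[O:4]`, whose members, read round the ring, are C1, C5, C7, C3 and O10. C1 carries the bromobiphenyl group and is double-bonded to C5, which carries the one ring hydrogen. C7 bears the carbonyl oxygen O9 and C3 bears the carbonyl oxygen O4, so the two carbonyl carbons are adjacent in the ring. C3 is held in the ring by two bonds, one to C7 and one to the ring oxygen O10, and these are the two that break.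

With O10-C3 and C3-C7 broken, C3 and O4 stand free as carbon monoxide, `[C-:3]#[O+:4]`, and C3-O4 rises to a triple bond. What remains is an open chain, `[O:9]=[C:7]=[CH:5][C:1](=[O:10])c1ccc(-c2ccc(Br)cc2)cc1`. O10 had two carbon neighbours in the ring and keeps C1 alone: O10-C1 rises to a double bond, which makes C1 a ketone carbon bearing the bromobiphenyl group. C5-C1 drops to a single bond and C7-C5 rises to a double bond. C7 starts with C5, C3 and O9 as neighbours and ends with C5 and O9, as the central carbon of a ketene. Each oxygen stays on one carbon: O9 on C7, O4 on C3 and O10 on C1. The hydrogen stays on C5. One reactant thus gives two products, and the bromobiphenyl group is drawn alike on both sides.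

The height of the barrier comes next.

No structure was relaxed in a solvent: each number there rests on single points at the gas-phase geometries and is set against the gas phase; energies are electronic, at B3LYP-D3(BJ)/def2-SVP, the barrier counted from the minimum at the reactant end of the path; 0.5 kcal/mol or less counts as about the same.

Between the ring and the two fragments the calculation finds a barrier of 28.6 kcal/mol in the gas phase.

The conductor-like model raises the barrier by 3.6 kcal/mol in acetonitrile and raises it by 1.9 kcal/mol in toluene.

SMD raises the barrier by 4.8 kcal/mol in acetonitrile and raises it by 3.0 kcal/mol in toluene.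

Between the conductor-like model and SMD the barrier differs most for acetonitrile: by 1.2 kcal/mol, SMD's being the higher.

By charge is meant the IAO charge.

The labelled atoms are, as drawn, the ring atoms C1, C5, C7, C3 and O10 with the carbonyl oxygens O9 and O4, and at them O10-C3 and C3-C7 break, O10-C1 and C7-C5 rise to double bonds, C3-O4 rises to a triple bond and C5-C1 drops to a single bond.

At the transition state the labelled atoms bear about as much charge, signs aside, as at the reactant end of the path.

Of every 100 steps computed alike whose labelled atoms bear about as much charge, signs aside, at the transition state, acetonitrile in the conductor-like model lowers the barrier in 54, leaves it about the same in 33 and raises it in 13: this step is one of the 13 with the higher barrier; in SMD acetonitrile raises this step's barrier.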